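The bonds to be made and broken can be read from the atom labels of this scheme: `O=[C:7]=[CH:6]Br.COC(OC)[CH:9]=[O:3]>>COC(OC)[C@@H:9]1[C@H:6](Br)[C:7](=O)[O:3]1`. As drawn, from left to right, this step is a [2+2] cycloaddition of a ketene with a carbonyl compound to a beta-lactone.

On the left stands bromoketene, `O=[C:7]=[CH:6]Br`, a chain of two carbons in which C7 carries two double bonds, one to its oxygen and one to C6. Beside it stands dimethoxyacetaldehyde, `COC(OC)[CH:9]=[O:3]`, whose aldehyde carbon C9 is double-bonded to O3. On the right stands a single molecule, `COC(OC)[C@@H:9]1[C@H:6](Br)[C:7](=O)[O:3]1`, with a four-membered ring made of C6, C7, O3 and C9. Two bonds form: C6-C9 joins the end carbon of the ketene to the aldehyde carbon, and C7-O3 joins the central carbon of the ketene to the aldehyde oxygen. No bond breaks outright. C6-C7 drops to a single bond, and C9-O3 drops to a single bond. Bromine sits on C6, along with one hydrogen. The dimethyl acetal carbon sits on C9, along with the former aldehyde hydrogen. C7 is now the carbonyl carbon of the lactone, and O3 is its ring oxygen. The product is drawn with a defined configuration at two ring carbons, C6 and C9.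

Everything here is at B3LYP-D3(BJ)/def2-SVP in the gas phase, the geometries and harmonic frequencies too; in this class two molecules become one; each reaction energy is the difference between the separate, relaxed molecules of the two sides: what the product side has, less what the reactant side has. For this step the calculation gives a reaction energy of -38.7 kcal/mol in electronic energy and of -34.1 kcal/mol with zero-point energy: its correction is +4.6 kcal/mol. The correction is a change in zero-point energy, the energy that every vibration keeps even at absolute zero: where two molecules join, part of their translation and rotation turns into new vibrations, which add to the product side's zero-point energy. Leaving the class aside and counting all 22,029 computed steps in which two molecules become one, none larger than 28 non-hydrogen atoms, the median of the corrections is +4.5 kcal/mol and four in five fall between +3.4 kcal/mol and +5.6 kcal/mol; without a class to go by, the estimate is the electronic reaction energy plus 4.5 kcal/mol, give or take 1.1 kcal/mol. That margin comes from the classes counted, most of them cycloadditions, and holds less often outside them. Within the class, over 383 counted steps, the correction has its median at +4.8 kcal/mol; +4.2 kcal/mol to +5.2 kcal/mol holds four of five; the step told here stands inside that range. The class's rule gives a further step's reaction energy with zero-point energy as its electronic reaction energy plus 4.8 kcal/mol, give or take 0.6 kcal/mol, that range's farthest reach from its median; neither margin says how accurate a reaction energy is at this level: each measures the spread of the correction. On this step, by the count of molecules alone, -38.7 kcal/mol plus 4.5 kcal/mol gives -34.2 kcal/mol, 0.1 kcal/mol from the computed -34.1 kcal/mol: inside the count's margin of 1.1 kcal/mol. The class's rule on this step: -38.7 kcal/mol plus 4.8 kcal/mol gives -33.9 kcal/mol, 0.2 kcal/mol from the computed -34.1 kcal/mol, inside the class's margin of 0.6 kcal/mol; on this step the rule by the count of molecules is the closer of the two.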